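In the reaction as drawn, `O=C(NCC1=C(F)C[N@@+:9]([CH2:8][CH:1]=[CH2:7])([O-:5])CC1)c1c(-c2cccc(Cl)c2)ccc(Cl)c1F>>C(C1CC[N:9](CC=1F)[O:5][CH2:7][CH:1]=[CH2:8])NC(c1c(F)c(Cl)ccc1-c1cc(Cl)ccc1)=O`, the reactant's N9 carries a formal positive charge and O5 a formal negative charge. Besides O5, N9 bears the allyl group through C8, and that group runs over C1 to the terminal carbon C7, with its double bond between C1 and C7. The rest of the molecule is a six-membered ring with a fluorine on its alkene and a side chain that holds an amide. The fluorine-bearing alkene carbon stands one methylene away from N9.

This is a [2,3]-sigmatropic shift of an N-allyl amine oxide.

C7-O5 forms and C8-N9 breaks. C1-C8 rises to a double bond and C7-C1 drops to a single bond. In the product O5 links N9 to C7, and the formal charges are gone.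

The forecaster reasoned that the loss of charge separation would make the step strongly exothermic. It argued that the fluoroalkene carbon would draw electron density from the cationic nitrogen and lower the barrier a little. The forecaster thought that the amide hydrogen might reach the oxide oxygen in the reactant and add to the barrier. The forecaster expected the cationic nitrogen to let go readily, so the breaking bond should be clearly stretched at the transition state. The forming bond should be the longer of the two there.

The transition state shows 1.91 Å for C7-O5 and 1.97 Å for C8-N9 at the transition state. Beside these stand C8-N9 at 1.51 Å in the path's first minimum and C7-O5 at 1.42 Å at the path's end. The blind guess of 2.10 Å for C7-O5 at the saddle point ended up 0.19 Å too long. For the breaking bond, the forecast of 1.97 Å for C8-N9 proved right to the printed digit. The guess that the forming bond would be the longer of the two did not hold.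

GFN2-xTB yielded the bond orders, of Wiberg's kind. The computation shows a bond order of 0.47 for C7-O5 in the transition structure and a bond order of 0.36 for C8-N9. Inside the allyl unit stand a bond order of 1.48 for C1-C8 and a bond order of 1.40 for C7-C1.

How high is the saddle point, and where does the step come out? The scale is gas-phase electronic energy, from the minimum at the start of the path, except where stated. Both energies and geometries come from OrbMol v2 (a neural network potential). The climb amounts to a barrier of 21.9 kcal/mol. The blind guess of 20.0 kcal/mol for the barrier turned out 1.9 kcal/mol too low. For the step as a whole, the computation returns a reaction energy that comes to -12.2 kcal/mol from start to end of the path. The path was traced from a single starting conformer. The potential stands in for ωB97M-V with def2-TZVPD. One shift fitted to DFT on steps of this kind lowered the energy of the saddle point by three tenths of a kcal/mol.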